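In `CC(=O)C1=CC(=O)[CH:8]=[CH:7]C1=O`, a six-membered ring holds the double bond C8-C7. Each of these two carbons bears one hydrogen and stands next to a ring carbonyl group, and the carbonyl group beside C7 is bonded to the ring carbon that carries the acetyl group. In `[CH:2]#[N+:4][O-:5]`, C2 bears one hydrogen and a triple bond to N4, which has the formal positive charge and is bonded to O5, the atom with the formal negative charge. The reaction as drawn is `[CH:2]#[N+:4][O-:5].CC(=O)C1=CC(=O)[CH:8]=[CH:7]C1=O>>CC(=O)C1=CC(=O)[C@H:8]2[CH:2]=[N:4][O:5][C@H:7]2C1=O`. As drawn, from left to right, this step is a 1,3-dipolar cycloaddition of a nitrile oxide to an alkene. The bonds C2-C8 and O5-C7 form, a five-membered ring closes on the six-membered one, C2-N4 drops to a double bond, and C8-C7 drops to a single bond.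

The forecaster reasoned that the carbonyl groups on both sides would make this alkene strongly electron-poor, with the dipole as the electron-rich partner. It argued that the alkene carbons should be easy to pyramidalise. It judged that the small dipole should need little distortion beyond its usual bending. The barrier was expected to sit below that of an unactivated alkene. The forecaster reasoned that trading two pi bonds for two sigma bonds should make the step exothermic. It thought that the lost conjugation of the ring double bond with its carbonyl groups would offset part of this gain.

Unless something else is named, an energy here is an electronic energy at ωB97M-V/def2-TZVP on geometries from B3LYP-D3(BJ)/def2-SVP in the gas phase and a barrier is counted from the separated molecules. The calculation gives a 10.2 kcal/mol barrier above the separated molecules, in electronic energy at ωB97M-V/def2-TZVP//B3LYP-D3(BJ)/def2-SVP in the gas phase. The blind forecast of 11.0 kcal/mol for the barrier in electronic energy above the separated molecules at ωB97M-V/def2-TZVP//B3LYP-D3(BJ)/def2-SVP in the gas phase was 0.8 kcal/mol too high, which counts as a hit.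

The same saddle point can be described by other kinds of energy. Next in the sequence comes an 11.4 kcal/mol barrier above the separated molecules, in electronic energy with zero-point energy at ωB97M-V/def2-TZVP//B3LYP-D3(BJ)/def2-SVP in the gas phase. Then comes a 10.4 kcal/mol barrier above the separated molecules, in enthalpy at ωB97M-V/def2-TZVP//B3LYP-D3(BJ)/def2-SVP in the gas phase. The activation term that enters the rate of a step compares the saddle point and the separated molecules at a given temperature and standard state, with thermal motion and entropy counted. The first such value is a 22.6 kcal/mol barrier above the separated molecules, in free energy (harmonic, 1 atm) at ωB97M-V/def2-TZVP//B3LYP-D3(BJ)/def2-SVP in the gas phase. A different treatment of the low modes yields a 22.9 kcal/mol barrier above the separated molecules, in free energy (low modes after Grimme, 1 atm) at ωB97M-V/def2-TZVP//B3LYP-D3(BJ)/def2-SVP in the gas phase. The change of standard state brings a 20.7 kcal/mol barrier above the separated molecules, in free energy (harmonic, 1 M) at ωB97M-V/def2-TZVP//B3LYP-D3(BJ)/def2-SVP in the gas phase. With both changes made, the calculation arrives at a 21.0 kcal/mol barrier above the separated molecules, in free energy (low modes after Grimme, 1 M) at ωB97M-V/def2-TZVP//B3LYP-D3(BJ)/def2-SVP in the gas phase.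

The geometries now stay fixed while the level of theory varies. The barrier in electronic energy above the separated molecules in the gas phase, always with the saddle point and the minima on both sides as optimised at B3LYP-D3(BJ)/def2-SVP, comes to 6.1 kcal/mol at B3LYP-D3(BJ)/def2-SVP, 11.1 kcal/mol at B3LYP/6-31G(d), 8.3 kcal/mol at B3LYP-D3(BJ)/def2-TZVP, 13.0 kcal/mol at M06-2X/def2-TZVP and 10.2 kcal/mol at ωB97M-V/def2-TZVP. Three of these values can also be written as shifts. Set against B3LYP-D3(BJ)/def2-SVP, B3LYP/6-31G(d)//B3LYP-D3(BJ)/def2-SVP raises the barrier, counted from the separated molecules, by 5.0 kcal/mol; both barriers are in electronic energy in the gas phase. Set against B3LYP-D3(BJ)/def2-SVP, B3LYP-D3(BJ)/def2-TZVP//B3LYP-D3(BJ)/def2-SVP raises the barrier, counted from the separated molecules, by 2.2 kcal/mol; both barriers are in electronic energy in the gas phase. Set against B3LYP-D3(BJ)/def2-SVP, M06-2X/def2-TZVP//B3LYP-D3(BJ)/def2-SVP raises the barrier, counted from the separated molecules, by 6.9 kcal/mol; both barriers are in electronic energy in the gas phase.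

Past the saddle point the step ends in the fused product `CC(=O)C1=CC(=O)[C@H]2C=NO[C@H]2C1=O`. The step has a reaction energy that comes to -25.8 kcal/mol between the minima at the two ends of the path, in electronic energy at B3LYP-D3(BJ)/def2-SVP in the gas phase. It shows a reaction energy that comes to -35.0 kcal/mol between the minima at the two ends of the path, in electronic energy at ωB97M-V/def2-TZVP//B3LYP-D3(BJ)/def2-SVP in the gas phase. It also has a reaction energy that comes to -41.6 kcal/mol between the separate, relaxed molecules of the two sides, in electronic energy at ωB97M-V/def2-TZVP//B3LYP-D3(BJ)/def2-SVP in the gas phase. The blind forecast of -38.0 kcal/mol for the reaction energy in electronic energy between the separate, relaxed molecules of the two sides at ωB97M-V/def2-TZVP//B3LYP-D3(BJ)/def2-SVP in the gas phase was 3.6 kcal/mol too high.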